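`Clc1cccc([N:5]=[N+:1]=[N-:9])c1.NC(=O)[CH:6]=[CH2:8]>>NC(=O)[C@@H:6]1[N:9]=[N:1][N:5](c2cccc(Cl)c2)[CH2:8]1`

`C[N:5]=[N+:1]=[N-:9].NC(=O)[CH:6]=[CH2:8]>>C[N:5]1[N:1]=[N:9][C@H:6](C(N)=O)[CH2:8]1`

Each of the two reactions drawn here, read from left to right, is a 1,3-dipolar cycloaddition of an azide to an alkene.

In the 3-chlorophenyl member and the methyl member alike, the alkene is acrylamide: C6 carries the primary amide group, C8 is the terminal methylene carbon, and the two are joined by a double bond. The other partner in each is an organic azide, a chain of three nitrogen atoms, N5, N1 and N9, with a formal positive charge on the central N1 and a formal negative charge on the terminal N9. Two bonds form in both reactions: N5-C8 joins the substituted azide nitrogen to the methylene end of the alkene, and N9-C6 joins the terminal azide nitrogen to the carbon that bears the amide group. No bond breaks outright: C8-C6 drops to a single bond, and N5-N1 drops to a single bond. The one group that is changed sits on N5, an atom that gains a bond. In the 3-chlorophenyl member it is a benzene ring attached to N5 through one ring carbon, with chlorine meta to that carbon; in the methyl member it is a methyl group. The products are five-membered triazoline rings built from N5, N1, N9, C6 and C8, with a double bond between N1 and N9 and no formal charges. In each product N5 keeps its group, C6 is a stereocentre bearing the amide group, and C8 is a ring methylene.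

A gap is called only where it is larger than 1.0 kcal/mol; both media use one set of geometries, optimised in the gas phase; the kind of energy and the level stay the same throughout: electronic energy, at B3LYP-D3(BJ)/def2-SVP; the zero of both barriers is the separated molecules.

The barriers in the gas phase are 10.1 kcal/mol for the 3-chlorophenyl member and 9.0 kcal/mol for the methyl member: the methyl member has the lower barrier, by 1.1 kcal/mol.

In a conductor-like polarizable continuum model of toluene the calculation gives 11.1 kcal/mol for the 3-chlorophenyl member and 10.4 kcal/mol for the methyl member; at 0.7 kcal/mol apart the two are too close to call.

Between the gas phase and the conductor-like model of toluene the two barriers move by +1.0 kcal/mol (the 3-chlorophenyl member) and +1.4 kcal/mol (the methyl member): the gap (the methyl member's barrier less the 3-chlorophenyl member's) goes from -1.1 kcal/mol to -0.7 kcal/mol and so moves by 0.4 kcal/mol.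

For the 490 pairs counted in this class, which 505 reactions make up, by size, the median move is 0.8 kcal/mol for a barrier and 0.3 kcal/mol for a gap, and eight gaps of ten move by 0.6 kcal/mol or less; counted over the 278 pairs whose gap is called in the gas phase: the same order in the conductor-like model of toluene in 253, the other order in none, too close to call in 25; the count takes in this pair too.

Where a further pair of the class comes in, the gap in the gas phase stands for the gap in the conductor-like model of toluene, give or take 0.6 kcal/mol in eight cases of ten; the barriers themselves move at least twice as far: 0.8 kcal/mol in the median against 0.3 kcal/mol; what is counted is what the change of medium does to a pair's gap, not the error of the continuum model.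

For this pair the gap's move is 0.4 kcal/mol: within the 0.6 kcal/mol that covers eight cases of ten; and the order that is called in the gas phase cannot be called in the conductor-like model of toluene.

How often such an estimate holds was counted on some computed cases of the class; for further cases it may hold less often.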